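I start with the molecules as drawn. In `[O-:4][N+:9]#[C:5]c1ccc(F)cc1`, C5 carries the fluorinated aryl ring and is joined to N9, and N9 is joined to O4. O4 bears the formal negative charge and N9 the formal positive one. In `C[C:2]#[C:3]CO`, a triple bond joins C2 and C3. C2 carries a methyl group and C3 carries a hydroxymethyl group. The chain C5, N9, O4 has two ends, and the triple bond has two carbons. That allows two pairings, and I write both down. On path 1, C5-C2 forms and O4-C3 forms: `Fc1ccc([C:5]#[N+:9][O-:4])cc1.C[C:2]#[C:3]CO>>C[c:2]1[c:5](-c2ccc(F)cc2)[n:9][o:4][c:3]1CO`. On path 2, C5-C3 forms and O4-C2 forms: `Fc1ccc([C:5]#[N+:9][O-:4])cc1.C[C:2]#[C:3]CO>>C[c:2]1[o:4][n:9][c:5](-c2ccc(F)cc2)[c:3]1CO`. Each pairing closes a ring of five atoms. In `C[c:2]1[c:5](-c2ccc(F)cc2)[n:9][o:4][c:3]1CO`, the methyl carbon sits next to the aryl-bearing carbon. In `C[c:2]1[o:4][n:9][c:5](-c2ccc(F)cc2)[c:3]1CO`, the hydroxymethyl-bearing carbon sits there. O4 stays joined to N9 and N9 stays joined to C5 in both drawn products.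

The forecaster reasoned that the hydroxymethyl oxygen would pull weakly on the triple bond by induction. It expected that pull to enlarge the orbital coefficient at C2, and it thought that C5 would attack there. The forecaster argued that the hydroxymethyl group would take up more room than the methyl group, and it reasoned that the aryl-bearing C5 would go to the methyl side. The forecaster expected that path 1 would have the lower barrier. The forecaster reasoned that the two groups would be electronically alike, and it expected that likeness to limit the gap between the barriers.

What follows is electronic energy at ωB97M-V/def2-TZVP on geometries from B3LYP-D3(BJ)/def2-SVP in the gas phase wherever nothing else is named, with each barrier counted from the separated molecules. As to the order of the two paths, the blind forecast that path 1 would have the lower barrier holds: the barrier in electronic energy above the separated molecules at ωB97M-V/def2-TZVP//B3LYP-D3(BJ)/def2-SVP in the gas phase on path 2, 14.8 kcal/mol, is higher than that on path 1, 13.4 kcal/mol. The blind forecast of 2.0 kcal/mol for the gap by which path 1 would lie below the other, both barriers taken in electronic energy above the separated molecules at ωB97M-V/def2-TZVP//B3LYP-D3(BJ)/def2-SVP in the gas phase, came out 0.6 kcal/mol too large, which counts as a hit.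

Now I go to the saddle points, one at a time. I want two distances for each, then how far the new bonds have come. The bond orders are of Wiberg's kind, in the IAO basis, at B3LYP-D3(BJ)/def2-SVP. I take path 1. The optimised structure has C5-C2 at 2.20 Å and O4-C3 at 2.37 Å at the transition state of path 1, with a synchronicity of 0.84 at the transition state of path 1. The two forming bonds have made 20% of their change in bond order on average at the transition state of path 1.

I turn to path 2 and ask the same questions. Its optimised structure has C5-C3 at 2.24 Å and O4-C2 at 2.32 Å at the transition state of path 2, with a synchronicity of 0.89 at the transition state of path 2. The two forming bonds have made 19% of their change in bond order on average at the transition state of path 2.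

Now I settle the fork. Path 1 is favoured over path 2, of the paths computed. The barrier in electronic energy above the separated molecules at ωB97M-V/def2-TZVP//B3LYP-D3(BJ)/def2-SVP in the gas phase of path 2 lies 1.4 kcal/mol above that of path 1.

What separates the two saddle points? I set the forming bonds side by side. The mean share of their change in bond order that the two forming bonds have made at the transition state of path 1, 20%, and that at the transition state of path 2, 19%, are about the same. And where on the path do they stand? The transition state is early in both paths.

Next I look past the saddle points to the two rings. The reaction energy in electronic energy between the separate, relaxed molecules of the two sides at ωB97M-V/def2-TZVP//B3LYP-D3(BJ)/def2-SVP in the gas phase on path 1, -82.5 kcal/mol, is higher than that on path 2, -86.1 kcal/mol.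

One check remains: the same two barriers at the level of the geometries. The barrier in electronic energy above the separated molecules at B3LYP-D3(BJ)/def2-SVP in the gas phase on path 2, 11.1 kcal/mol, is higher than that on path 1, 8.8 kcal/mol.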